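Let us begin with what the forecaster could see, and what not. It had the two drawn structures, the list of bonds that change, the method and the medium. It had no energy, no length and no bond order from the calculation.

So we put the same thing on the board. The starting material is `Nn1[c:8](N)[n:2][cH:9][cH:4]1`, a five-membered ring with one amino group on a ring nitrogen and another on C8. The product is `NN1[C:8]2(N)[N:2]=[CH:9][CH:4]12`. Reading the two drawings side by side, C8-C4 forms across the ring, and nothing is cut. What was one ring becomes a three-membered ring and a four-membered ring that share the new bond. In the product drawing N2 and C9 are joined by a double bond, and C8 carries four single bonds, one of them to its amino group.

Now the reasoning from the drawings alone. The forecaster reasoned that the delocalised bonding of the five-membered ring would have to be given up entirely in this closure. It expected the two small rings of the product to be costly to build. The forecaster thought that the two amino groups would help somewhat, by easing the distortion of the ring and by supporting positive character at C8, but that this help would weigh little against the cost. The forecaster concluded that the product should lie high above the starting material. The barrier, it reasoned, should then be very high as well. From the same argument the forecaster inferred that the transition state should look like the product. It pictured the new bond as already on its way there, though it expected a distance still beyond that of a single bond.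

Then we turn to the calculation, and we start with geometry, where the reacting atoms C4 and C8 form a ring of three atoms with the bridging nitrogen. The saddle point is identified by a single imaginary frequency of 720i cm-1, and the path runs in one stage. For the closing contact, the optimised structure has a C8-C4 distance of 1.73 Å at the transition state, to be set beside a C8-C4 distance of 1.48 Å at the product end of the path. On this distance, the blind forecast of 1.90 Å for C8-C4 at the transition state was 0.17 Å too long.

Next we ask what the electrons are doing at that point. One remark on definitions: the charges are IAO charges and the bond orders are of Wiberg's kind, in the IAO basis, at B3LYP-D3(BJ)/def2-SVP. The new contact shows a bond order of 0.51 for C8-C4 at the transition state. Around the ring we find a bond order of 1.19 for C4-C9, a bond order of 1.63 for C9-N2 and a bond order of 0.99 for C8-N2. The two carbon atoms that meet can be followed by their charges. C8 goes from a charge of 0.31 e on C8 at the reactant end of the path to a charge of 0.43 e on C8 at the transition state. For C4 we have a charge of -0.18 e on C4 at the reactant end of the path and then a charge of -0.29 e on C4 at the transition state.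

How far along the path does the saddle point stand? In terms of bond order, C8-C4 has made 49% of its change in bond order. The blind forecast that the transition state would be late does not hold: the transition state is central.

That leaves the energies, and before we write any on the board we fix the convention: what follows is electronic energy at ωB97M-V/def2-TZVP on geometries from B3LYP-D3(BJ)/def2-SVP in the gas phase wherever nothing else is named, with each barrier counted from the minimum at the reactant end of the path. Between the two ends, the calculation gives a reaction energy in electronic energy between the minima at the two ends of the path at ωB97M-V/def2-TZVP//B3LYP-D3(BJ)/def2-SVP in the gas phase that comes to 75.8 kcal/mol. The climb to the saddle point comes out as a barrier in electronic energy above the minimum at the reactant end of the path at ωB97M-V/def2-TZVP//B3LYP-D3(BJ)/def2-SVP in the gas phase that comes to 89.4 kcal/mol. As for that height, the blind forecast of 78.0 kcal/mol for the barrier in electronic energy above the minimum at the reactant end of the path at ωB97M-V/def2-TZVP//B3LYP-D3(BJ)/def2-SVP in the gas phase was 11.4 kcal/mol too low.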